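`C/[N:2]=[C:1](C(F)(F)F)/[CH:3]=[CH:8]\[O:9][Si:5](C)(C)C`

N2-Si5 is the bond to be made and O9-Si5 the bond to be broken in `C/[N:2]=[C:1](C(F)(F)F)/[CH:3]=[CH:8]\[O:9][Si:5](C)(C)C>>C[N:2](/[C:1](C(F)(F)F)=[CH:3]\[CH:8]=[O:9])[Si:5](C)(C)C`. The step drawn here, read from left to right, is a 1,5-shift of a silyl group from oxygen to nitrogen. The reactant is an open chain in which five atoms run in the order N2, C1, C3, C8, O9, with an imine at one end and a silyl enol ether at the other. N2 bears a methyl group and is joined to C1 by a double bond. C1 bears a trifluoromethyl group and is joined by a single bond to C3. C3 and C8 each bear one hydrogen and share a double bond, and C8 holds O9 by a single bond. O9 carries the trimethylsilyl group, whose silicon, Si5, has three methyl groups and O9 as its four neighbours. As drawn, the methyl group on N2 stands trans to C3 across the N2-C1 double bond, and C1 and O9 stand cis across the C3-C8 double bond. Si5 leaves O9 and arrives at N2, the other end of the chain, and it keeps its three methyl groups. Four further bonds change their order: C1-C3 rises to a double bond, C8-O9 rises to a double bond, N2-C1 drops to a single bond, and C3-C8 drops to a single bond. In the product, N2 bears the methyl group, the trimethylsilyl group and C1 by three single bonds, and C8 is an aldehyde carbon, with O9 as a carbonyl oxygen whose sole neighbour is C8. As drawn, N2 and C8 stand cis across the new C1-C3 double bond. Both barriers are electronic energies in the gas phase, counted from the reactant at its lowest located minimum, on geometries from B3LYP-D3(BJ)/def2-SVP. -2.1 kcal/mol: by so much this step's barrier moves from B3LYP/def2-SVP, 12.0 kcal/mol, to B3LYP-D3(BJ)/def2-SVP, 9.9 kcal/mol. The 45 steps of its class computed alike show -1.5 kcal/mol in the median for that change, eight of ten between -3.9 kcal/mol and -0.8 kcal/mol: this step lies inside that span. Add the class's median to a barrier at B3LYP/def2-SVP: in eight of ten or more of these steps the sum lay within 2.4 kcal/mol of the barrier at B3LYP-D3(BJ)/def2-SVP; on a next step of the class allow for as much. This step's own sum, 10.5 kcal/mol, misses its barrier at B3LYP-D3(BJ)/def2-SVP by 0.6 kcal/mol: within the allowance; without the median added the miss is 2.1 kcal/mol; this step is itself among the 45 steps counted.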